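Both paths begin from the same kind of molecule, a six-membered ring ester. It is drawn here as `C[C@H:3]1[CH:1]=[C:4](C2CCCC2)[CH2:2][C:7](=O)[O:6]1`. Going round the ring from the oxygen, O6 is bonded to the carbonyl carbon C7, then come the methylene carbon C2, the carbon C4 with its cyclopentyl group, the alkene carbon C1 and the carbon C3 with its methyl group, which closes the ring back to O6. The second starting structure, `C[C@@H:3]1[CH:1]=[C:4](C2CCCC2)[CH2:2][C:7](=O)[O:6]1`, is its mirror image and differs in the configuration at C3 alone. The hand drawn is arbitrary, since either enantiomer can take either path.

Which bonds change? The reaction as drawn for one path is `C[C@H:3]1[CH:1]=[C:4](C2CCCC2)[CH2:2][C:7](=O)[O:6]1>>C/[CH:3]=[CH:1]/[C:4](C1CCCC1)=[CH2:2].O=[C:7]=[O:6]`. Two bonds break, C2-C7 and C3-O6, the ring opens, and the fragment holding C7 and O6 leaves as carbon dioxide, `O=[C:7]=[O:6]`. In the same step O6-C7 rises to a double bond, C2-C4 rises to a double bond, C1-C3 rises to a double bond and C4-C1 drops to a single bond. The other path, `C[C@@H:3]1[CH:1]=[C:4](C2CCCC2)[CH2:2][C:7](=O)[O:6]1>>C/[CH:3]=[CH:1]\[C:4](C1CCCC1)=[CH2:2].O=[C:7]=[O:6]`, has the same list of bonds.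

Where, then, is the fork? The two paths part by name and in the new C1-C3 double bond. In `[CH2:2]=[C:4](/[CH:1]=[CH:3]/C)C1CCCC1`, the product of the E-alkene path, the methyl group and C4 stand on opposite sides of that double bond. In `C=C(/C=C\C)C1CCCC1`, the product of the Z-alkene path, they stand on one side. Three questions are open. What does each path look like at its transition state? How high is each barrier? What sets the two transition states apart?

The transition states come up for inspection now, and the measure of change needs naming. Charges are IAO charges and bond orders are Wiberg bond orders in the IAO basis, at B3LYP-D3(BJ)/def2-SVP. Which of the two breaking bonds has moved on by the greater share on the E-alkene path? In the optimised saddle point, at the E-alkene transition state, C2-C7 is less advanced than C3-O6. The same question goes to the Z-alkene path, with its methyl group and C4 on one side of the forming double bond. Here the calculation finds that at the Z-alkene transition state, C2-C7 is less advanced than C3-O6.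

How high are the two barriers? One convention serves for every energy from here on: the setting, unless another is named: electronic energy, ωB97M-V/def2-TZVP//B3LYP-D3(BJ)/def2-SVP, the gas phase, with a barrier measured from the reactant at its lowest located minimum. With both saddle points and the reactant in hand, the comparison comes straight from the computed energies: going from the Z-alkene path to the E-alkene path lowers the barrier in electronic energy above the reactant at its lowest located minimum at ωB97M-V/def2-TZVP//B3LYP-D3(BJ)/def2-SVP in the gas phase by 7.9 kcal/mol, from 46.6 kcal/mol to 38.7 kcal/mol. For the verdict, the E-alkene path is favoured over the Z-alkene path, of the paths computed.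

What sets the two transition states apart? The bond changes and the atoms at the reacting centre are the places to look. The two paths are about the same in the mean share of their change in bond order that the two breaking bonds have made, the charge on C2, the charge on C3, the charge on O6, the charge on C7 and the synchronicity, all at the transition state. Where does each saddle point stand on its path? In the calculation, the transition state is central in both paths.

What differs between the two paths is the alkene geometry, and that geometry is still there once the carbon dioxide has gone. How do the two sides of the reaction compare, with the opened product and carbon dioxide apart from each other? The E-alkene path comes to a reaction energy of 4.9 kcal/mol in electronic energy between the separate, relaxed molecules of the two sides at ωB97M-V/def2-TZVP//B3LYP-D3(BJ)/def2-SVP in the gas phase on the E-alkene path. The Z-alkene path comes to a reaction energy of 7.1 kcal/mol in electronic energy between the separate, relaxed molecules of the two sides at ωB97M-V/def2-TZVP//B3LYP-D3(BJ)/def2-SVP in the gas phase on the Z-alkene path. Side by side, the reaction energy in electronic energy between the separate, relaxed molecules of the two sides at ωB97M-V/def2-TZVP//B3LYP-D3(BJ)/def2-SVP in the gas phase on the E-alkene path, 4.9 kcal/mol, is lower than that on the Z-alkene path, 7.1 kcal/mol.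

How do the two barriers stand at the level that supplied the geometries? The E-alkene path has a 33.4 kcal/mol barrier in electronic energy above the reactant at its lowest located minimum at B3LYP-D3(BJ)/def2-SVP in the gas phase on the E-alkene path. The Z-alkene path has a 40.1 kcal/mol barrier in electronic energy above the reactant at its lowest located minimum at B3LYP-D3(BJ)/def2-SVP in the gas phase on the Z-alkene path. Side by side, the barrier in electronic energy above the reactant at its lowest located minimum at B3LYP-D3(BJ)/def2-SVP in the gas phase on the E-alkene path, 33.4 kcal/mol, is lower than that on the Z-alkene path, 40.1 kcal/mol.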